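`C[Si](C)(C)O[C:6]1=[CH:2][C@@H:9](C)[S:3](=O)(=O)[CH2:4]1`

What does one swap at C6 do to the barrier? Here is the ring with a trimethylsiloxy group on C6: `C[Si](C)(C)O[C:6]1=[CH:2][C@@H:9](C)[S:3](=O)(=O)[CH2:4]1`. The ring in this molecule has five atoms. Reading round it, S3 carries its two oxygens and is bonded to C4 and C9. C9 carries a hydrogen and the methyl group, C2 is double-bonded to C6, and C4 carries two hydrogens and links C6 back to S3.

The step as drawn takes this ring apart: `C[Si](C)(C)O[C:6]1=[CH:2][C@@H:9](C)[S:3](=O)(=O)[CH2:4]1>>C[Si](C)(C)O[C:6](/[CH:2]=[CH:9]/C)=[CH2:4].O=[S:3]=O`. C9-S3 breaks and C4-S3 breaks in the same step. C9-C2 rises to a double bond, C6-C4 rises to a double bond, and C2-C6 drops to a single bond. Sulfur dioxide leaves, and what remains is an open chain.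

The second member is the same ring with bromo on C6: `C[C@@H:9]1[CH:2]=[C:6](Br)[CH2:4][S:3]1(=O)=O`. On C6 the trimethylsiloxy member has an oxygen carrying silicon, the bromo member a bromine atom. The methyl group on C9 stands in both members.

C6 holds neither of the bonds to sulfur. It is bonded directly to C4, which loses its bond to S3, and C2 stands between it and C9. The group sits next to one of the two carbons that give up sulfur. How high is the barrier with each group? What happens at C4-S3, the bond nearest the group, and at C9-S3, the bond further off?

For the energies, here the level is ωB97M-V/def2-TZVP//B3LYP-D3(BJ)/def2-SVP in the gas phase, energies are told in electronic energy and a barrier is measured from the reactant at its lowest located minimum, save where something else is named. In the calculation, going from the trimethylsiloxy member to the bromo member raises the barrier in electronic energy above the reactant at its lowest located minimum at ωB97M-V/def2-TZVP//B3LYP-D3(BJ)/def2-SVP in the gas phase by 3.2 kcal/mol, from 29.4 kcal/mol to 32.6 kcal/mol.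

Now the transition state of each member. For what comes next, by bond order is meant the Wiberg bond order in the IAO basis, by charge the IAO charge, at B3LYP-D3(BJ)/def2-SVP. Set C4-S3, the bond beside the group, against C9-S3. C9-S3 is further along than C4-S3 at the transition state of the trimethylsiloxy member. How far have the two bonds come in each member? The mean share of their change in bond order that the two breaking bonds have made at the transition state of the bromo member, 53%, is larger than that at the transition state of the trimethylsiloxy member, 47%. And how evenly do they change? The synchronicity at the transition state of the trimethylsiloxy member, 0.72, is smaller than that at the transition state of the bromo member, 0.84. As for the place of the saddle point on the path, the transition state is central in both members.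

The other end of the step comes next, with the open chain and sulfur dioxide apart: the reaction energy in electronic energy between the separate, relaxed molecules of the two sides at ωB97M-V/def2-TZVP//B3LYP-D3(BJ)/def2-SVP in the gas phase for the trimethylsiloxy member, 16.6 kcal/mol, is higher than that for the bromo member, 15.2 kcal/mol. For a second look at the two barriers, the barrier in electronic energy above the reactant at its lowest located minimum at B3LYP-D3(BJ)/def2-SVP in the gas phase for the trimethylsiloxy member, 15.1 kcal/mol, is lower than that for the bromo member, 19.4 kcal/mol.

That leaves the atoms where the ring comes apart. At the saddle point, the two members are about the same in the charge on C9 and the charge on S3, all at the transition state. C4, the carbon beside the group, is the atom still to read: the charge on C4 at the transition state of the bromo member, -0.37 e, is more positive than that at the transition state of the trimethylsiloxy member, -0.41 e. Does the charge on C4 at the transition state go with the barrier in this pair?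

In this pair the lower barrier in electronic energy above the reactant at its lowest located minimum at ωB97M-V/def2-TZVP//B3LYP-D3(BJ)/def2-SVP in the gas phase goes with the more negative charge on C4 at the transition state.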